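Start with the two partners as drawn. In `[CH2:6]=[CH:2]O`, C2 carries the hydroxyl group and C6 is the methylene end of the carbon-carbon double bond. In `[H]/N=C\[CH:4]=O`, C4 is an aldehyde carbon: it holds its oxygen and the hydrogen H4, and the carbon of the imine group sits next to it. The product, `[H]/N=C\[C:4](=O)[CH2:6][CH2:2]O`, shows what the step has to do. C6-C4 forms. C4-H4 breaks. C2-H4 forms. C2-C6 drops to a single bond. C4 ends up as a ketone carbon joined to C6 and the imine carbon, and C2 ends up as the carbon of a primary alcohol with the former H4 on it.

At the saddle point, the reacting atoms C2, C6, C4 and H4 form a ring of four atoms. The calculation located that saddle point and the minima on both sides at B3LYP-D3(BJ)/def2-SVP, and every other level here is a single point on those same geometries. How high is the climb to that ring? How far does the number differ from one level to another? Those are questions for the calculation.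

Barriers are counted from the separated molecules; unless something else is named they are given in electronic energy, in the gas phase, at B3LYP-D3(BJ)/def2-SVP. Starting with the level that produced the geometries, the step costs a 41.4 kcal/mol barrier in electronic energy above the separated molecules at B3LYP-D3(BJ)/def2-SVP in the gas phase. The first single point on those structures gives a 45.7 kcal/mol barrier in electronic energy above the separated molecules at B3LYP/def2-SVP//B3LYP-D3(BJ)/def2-SVP in the gas phase. The second gives a 44.2 kcal/mol barrier in electronic energy above the separated molecules at M06-2X/def2-TZVP//B3LYP-D3(BJ)/def2-SVP in the gas phase. The third gives a 44.6 kcal/mol barrier in electronic energy above the separated molecules at ωB97M-V/def2-TZVP//B3LYP-D3(BJ)/def2-SVP in the gas phase.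

Now put each of these beside the figure from the level that supplied the structures, taking them in the same order. How wide is the gap in each case? Set against B3LYP-D3(BJ)/def2-SVP, B3LYP/def2-SVP//B3LYP-D3(BJ)/def2-SVP raises the barrier, counted from the separated molecules, by 4.3 kcal/mol, both in electronic energy in the gas phase. For the second single point, set against B3LYP-D3(BJ)/def2-SVP, M06-2X/def2-TZVP//B3LYP-D3(BJ)/def2-SVP raises the barrier, counted from the separated molecules, by 2.8 kcal/mol, both in electronic energy in the gas phase. And for the third, set against B3LYP-D3(BJ)/def2-SVP, ωB97M-V/def2-TZVP//B3LYP-D3(BJ)/def2-SVP raises the barrier, counted from the separated molecules, by 3.2 kcal/mol, both in electronic energy in the gas phase.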